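`[c:3]1([cH:2]c(c(Oc2ccc(O)c(c2)-c2ccc(cc2)C#N)c(Cl)c1)Cl)[NH:7][C:5](=[O:6])[CH2:1][CH3:8]`

The part that moves here is the bond C5-N7, which ties the carbonyl carbon of a propanamide to the nitrogen on a benzene ring bearing chlorine atoms. The whole molecule is this: `[c:3]1([cH:2]c(c(Oc2ccc(O)c(c2)-c2ccc(cc2)C#N)c(Cl)c1)Cl)[NH:7][C:5](=[O:6])[CH2:1][CH3:8]` No bond forms or breaks: this is a turn about the bond from carbon to nitrogen of an N-aryl amide. Across that ring from N7, an ether oxygen leads to a phenol ring, and the phenol ring carries a cyanophenyl ring. A neural network potential named OrbMol v2 gave both geometries and energies.

Working from the drawing alone, the forecaster took the start for the less common form of the amide, with H7 on the side of O6 and the ring on N7 lying next to the ethyl group. That contact, the forecaster reasoned, twisted the ring, cost some conjugation and left the dipoles poorly arranged, while the end put C3 beside O6 and the small H7 beside the ethyl group, the normal arrangement, and the move was judged downhill. The chlorines sat meta to N7 and away from the axis, and they were given no steric role. They and the ring were thought to draw electron density, leaving the nitrogen lone pair shared with the ring and giving less to the carbonyl, which pointed to a barrier below that of simple alkyl amides. The gas phase was taken to reduce it further, with nothing around the molecule to stabilise the polar ground state. The distant biaryl, nitrile and phenol groups were counted as spectators. At the saddle point the forecaster pictured the nitrogen pyramidalising and losing its overlap with the carbonyl, which stretched C5-N7.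

Barriers count from the first minimum, in gas-phase electronic energy. The computation finds a barrier of 11.3 kcal/mol and a return barrier of 15.1 kcal/mol. The path began from a single starting conformer. The guess for the barrier, 14.5 kcal/mol, turned out 3.2 kcal/mol too high. The end lies 3.8 kcal/mol below the start. On the end minus the start the forecaster offered -3.0 kcal/mol, which is 0.8 kcal/mol too high. The potential mimics ωB97M-V/def2-TZVPD.

Now the path itself, taken from the outset through the top to the finish, starting with the atoms around the amide. The side of O6 is held by H7 at the outset and by C3 at the finish. The torsion O6-C5-N7-H7 goes from about 5° at the outset to 67° at the top and to about 180° at the finish, and the torsion angle O6-C5-N7-C3 runs from about -175° at the outset to -63° at the top and to about 0° at the finish. At the top both groups on N7 lean toward O6, one on each face of the carbonyl plane. Then the bond itself. At the top C5-N7 comes to 1.46 Å; it is 1.38 Å at the outset and 1.38 Å at the finish. The guess for the axis at the saddle point, 1.44 Å, ended up 0.02 Å too short. The sum of the three bond angles at N7 goes from 360° at the outset to about 340° at the top and to 360° at the finish. At the outset C5-C1 is 1.51 Å, at the top 1.50 Å, at the finish 1.52 Å. The neighbours of the amide join in. N7-C3 turns as well on the way: the departure from flat about N7-C3 reads about 30° at the top, against about 50° at the outset and about 5° at the finish. The group joined through C1-C5 turns as well: the torsion C8-C1-C5-O6 goes from about 65° at the outset to 0° at the top and to about -15° at the finish. For anyone planning further work on this amide, one last remark. Just one of the two paths over the top was computed.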